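In `C[C@:3]1(c2cccc(Cl)c2)[CH2:8][C:6](=O)[O:9]1` a four-membered lactone ring joins C3, C8, C6 and O9. C3 carries a methyl group and a chlorophenyl group with the chlorine in the meta position; C8 is a methylene carbon; C6 bears the exocyclic carbonyl oxygen. In the step C8-C3 breaks and O9-C6 breaks, while C3-O9 rises to a double bond and C8-C6 rises to a double bond. The ring thereby splits into the aryl methyl ketone `CC(=O)c1cccc(Cl)c1` and ketene `C=C=O`.

The forecaster reasoned that a fragmentation of this type should avoid a synchronous path and should carry charge separation at the saddle point. It reasoned that the aryl and methyl groups on C3 would stabilise a cationic centre there, and that the meta chlorine would weaken this help slightly. The forecaster argued that a medium without solvent would keep the barrier high, and that release of ring tension would bring it down again. For the energy balance the forecaster judged that making ketene would cost more than the conjugated ketone returns, so that the products should lie above the lactone.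

One convention comes before any energy: unless something else is named, an energy here is an electronic energy at ωB97M-V/def2-TZVP on geometries from B3LYP-D3(BJ)/def2-SVP in the gas phase, and a barrier is counted from the reactant at its lowest located minimum. For this saddle point the calculation finds a barrier of 54.5 kcal/mol in electronic energy above the reactant at its lowest located minimum at ωB97M-V/def2-TZVP//B3LYP-D3(BJ)/def2-SVP in the gas phase. The blind forecast of 44.0 kcal/mol for the barrier in electronic energy above the reactant at its lowest located minimum at ωB97M-V/def2-TZVP//B3LYP-D3(BJ)/def2-SVP in the gas phase was 10.5 kcal/mol too low. On the balance between the two sides, the blind forecast of 18.0 kcal/mol for the reaction energy in electronic energy between the separate, relaxed molecules of the two sides at ωB97M-V/def2-TZVP//B3LYP-D3(BJ)/def2-SVP in the gas phase was 8.9 kcal/mol too low; the computed value is a 26.9 kcal/mol reaction energy in electronic energy between the separate, relaxed molecules of the two sides at ωB97M-V/def2-TZVP//B3LYP-D3(BJ)/def2-SVP in the gas phase.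

The same saddle point can be quoted in other kinds of energy. With the vibrational ground state included, going from electronic energy to electronic energy with zero-point energy at B3LYP-D3(BJ)/def2-SVP in the gas phase lowers the barrier, counted from the reactant at its lowest located minimum, by 2.9 kcal/mol. The thermal terms come next: going from electronic energy to enthalpy at B3LYP-D3(BJ)/def2-SVP in the gas phase lowers the barrier, counted from the reactant at its lowest located minimum, by 2.5 kcal/mol. The harmonic treatment then yields a barrier of 51.3 kcal/mol in free energy (harmonic, 1 atm) above the reactant at its lowest located minimum at ωB97M-V/def2-TZVP//B3LYP-D3(BJ)/def2-SVP in the gas phase. The standard state of a free energy for dissolved species is a fixed reference concentration of one mole per litre for every species, in place of the reference pressure used for a gas. Quoted for that state, the step has a barrier of 51.3 kcal/mol in free energy (harmonic, 1 M) above the reactant at its lowest located minimum at ωB97M-V/def2-TZVP//B3LYP-D3(BJ)/def2-SVP in the gas phase. Once the low modes are treated after Grimme, the optimised structures give a barrier of 51.1 kcal/mol in free energy (low modes after Grimme, 1 atm) above the reactant at its lowest located minimum at ωB97M-V/def2-TZVP//B3LYP-D3(BJ)/def2-SVP in the gas phase.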